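The question is how far along its path the saddle point of this step lies, and where that places the step among others of its class. At the reactant end of the path, before any bond has started to change, the two molecules stand as written on the left of this reaction: `C/[N+:5]([CH2-:1])=[CH:9]\C#N.CC(=O)O[CH:6]=[CH2:4]>>CC(=O)O[C@@H:6]1[C@H:9](C#N)[N:5](C)[CH2:1][CH2:4]1`. The step drawn here, read from left to right, is a 1,3-dipolar cycloaddition of an azomethine ylide to an alkene.

The ylide, `C/[N+:5]([CH2-:1])=[CH:9]\C#N`, is an open chain of three heavy atoms: C1, N5 and C9. C1 is a methylene end with two hydrogens and a formal negative charge, and it is bonded to N5, which carries the formal positive charge. N5 bears a methyl group and is joined to C9 by a double bond as drawn. C9 bears one hydrogen and a cyano group, whose carbon is attached directly to C9.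

The alkene, `CC(=O)O[CH:6]=[CH2:4]`, has two carbons, C6 and C4, joined by a double bond. C4 is a terminal methylene end with two hydrogens. C6 bears one hydrogen and an oxygen, and that oxygen carries an acetyl group, making the substituent on C6 an acetate ester.

Two bonds form between the partners. C9-C6 forms between the cyano-bearing carbon of the ylide and the oxygen-bearing carbon of the alkene. C1-C4 forms between the two methylene ends. C6-C4 drops to a single bond, and so does N5-C9.

The product, `CC(=O)O[C@@H:6]1[C@H:9](C#N)[N:5](C)[CH2:1][CH2:4]1`, is a saturated ring of five atoms, running C6, C9, N5, C1, C4 and back to C6. N5 is now a neutral amine nitrogen that still bears its methyl group, and C1 and C4 are neighbouring methylene groups of the ring. C9 keeps the cyano group and C6 the acetate oxygen, and these two substituents stand on adjacent ring carbons. C6 and C9 are both stereocentres as drawn. The transition state of this step has the endo shape.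

Counted from the complex of the two partners, the energies are electronic, at B3LYP-D3(BJ)/def2-SVP in the gas phase; how far a bond has come is measured by the share made of its change in Wiberg bond order from end to end of the path. The step has a barrier of 6.7 kcal/mol and a reaction energy of -44.0 kcal/mol. At the saddle point C9-C6 measures 2.48 Å (bond order 0.24) and C1-C4 measures 2.29 Å (bond order 0.33). On the mean the two forming bonds have come 29% of their way at the saddle point; the 258 steps of its class computed alike show a median of 27%, eight of ten between 20% and 30%: this step lies at the upper edge of that span, within a point of its end. These steps split at their median reaction energy, -43.0 kcal/mol: the more downhill half has its saddle points at a median of 26%, the other half at 27%: within a point of each other: in this class the two halves do not part; this step is of the more downhill half. Three classes, computed alike and ordered by their median reaction energies, each with that median and, behind it, the median of how far the bonds have come at its saddle points: this step's class, 258 steps: -43.0 kcal/mol, 27%; a 1,3-dipolar cycloaddition of a diazo compound to an alkene, 657 steps: -23.3 kcal/mol, 34%; a [2+2] cycloreversion of a cyclobutanone to a ketene and an alkene, 32 steps: +22.7 kcal/mol, 52%. Within 7 points of the median of this step's class: there lie eight of ten or more of its steps, and so much a next step of the class has to allow for. For steps of this kind the more reliable ωB97M-V/def2-TZVP puts the reaction energy about 9 kcal/mol lower than B3LYP-D3(BJ)/def2-SVP does, which would make it about -53 kcal/mol for this step. At ωB97M-V/def2-TZVP the median reaction energy for this step's class would be about -52 kcal/mol in place of -43.0 kcal/mol. At ωB97M-V/def2-TZVP the median reaction energy for the 1,3-dipolar cycloaddition of a diazo compound to an alkene would be about -31 kcal/mol in place of -23.3 kcal/mol.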